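Question: for the step `N[CH:6]([N:3]=[O:4])[C:1](=O)O>>N/[CH:6]=[N+:3](\[O-:4])[C:1](=O)O`, what would one forecast from the structures alone for the barrier, for the two reacting distances and for the position of the saddle point, and what does the calculation give on each item?

On seeing the structures, the forecaster thought of a shift of the carboxyl group from carbon to the neighbouring nitrogen. The drawing supports the bookkeeping. In the reactant `N[CH:6]([N:3]=[O:4])[C:1](=O)O` the carbon C6 carries the amino group, the nitroso group and the carboxyl group. In the product `N/[CH:6]=[N+:3](\[O-:4])[C:1](=O)O` the carboxyl carbon sits on the nitrogen. C6-C1 breaks and C1-N3 forms, and the reacting atoms C1, C6 and N3 make up a ring of three atoms at the transition state.

The forecaster pictured C1 bridging the two atoms between which it moves, partly bonded to both. It reasoned that the amino group would push electron density toward C6 as the carboxyl carbon departs. The forecaster thought that the carbonyl of the migrating group could take up electron density during the bridged stage, so that C1 should carry both partial bonds without a build-up of charge. The lone pair on the nitroso nitrogen was expected to supply the new bond, and the oxygen was expected to take on oxide character. Against these helps, the forecaster argued that the tight three-membered arrangement and the reorganisation of the pi system should make the barrier high. For the geometry, the forecaster expected a bridge with the two partial bonds stretched to nearly equal lengths, the forming one guessed slightly the longer. The forecaster reasoned that a stabilised product would pull the saddle point toward the reactant, while the bridge would demand partial bonds of like strength. Its classification of the transition state was therefore expected to be central.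

Now the calculation, beginning with the geometry. The optimised saddle point has a single imaginary frequency of 456i cm-1, and the path has a single stage. The breaking bond starts from a C6-C1 distance of 1.54 Å at the reactant end of the path. At the top of the path the structure shows a C6-C1 distance of 1.93 Å at the transition state. For this bond, the forecast of 1.85 Å for C6-C1 came out 0.08 Å too short, which counts as a hit. The forming bond is found with a C1-N3 distance of 1.83 Å, on its way to a C1-N3 distance of 1.43 Å at the product end of the path. The blind forecast of 1.90 Å for C1-N3 at the transition state came out 0.07 Å too long, which counts as a hit. The guess that the forming bond would be slightly the longer does not hold, however: it is shorter than the breaking bond.

How far have the bonds come at this point? A convention is needed for that question: by bond order is meant the Wiberg bond order in the IAO basis, by charge the IAO charge. The migrating carbon is tied to its two partners by a C6-C1 bond order of 0.36 at the transition state and a C1-N3 bond order of 0.42. Measured against the end points, C6-C1 has covered 60% of the way to its product bond order, and C1-N3 has covered 43% of the way to its product bond order. The calculation also finds that on average the two forming and breaking bonds stand at 52% of their change in bond order. On the position of the saddle point along the path, the blind forecast that the transition state would be central holds: the saddle point is central.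

The energies remain. Their convention is this: unless something else is named, an energy here is an electronic energy at B3LYP-D3(BJ)/def2-SVP in the gas phase, and a barrier is counted from the minimum at the reactant end of the path. The two ends of the path are separated by a -14.5 kcal/mol reaction energy in electronic energy between the minima at the two ends of the path at B3LYP-D3(BJ)/def2-SVP in the gas phase. Single points on the same structures give a barrier in electronic energy above the minimum at the reactant end of the path at M06-2X/def2-TZVP//B3LYP-D3(BJ)/def2-SVP in the gas phase that comes to 27.6 kcal/mol. A further single point yields a barrier in electronic energy above the minimum at the reactant end of the path at ωB97M-V/def2-TZVP//B3LYP-D3(BJ)/def2-SVP in the gas phase that comes to 28.8 kcal/mol. The level of the geometries itself gives a barrier in electronic energy above the minimum at the reactant end of the path at B3LYP-D3(BJ)/def2-SVP in the gas phase that comes to 25.0 kcal/mol. Concerning the height of the climb, the blind forecast of 36.0 kcal/mol for the barrier in electronic energy above the minimum at the reactant end of the path at B3LYP-D3(BJ)/def2-SVP in the gas phase came out 11.0 kcal/mol too high.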